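`CS[C@@H]1C[C@:7]2(C)[N:8]=[CH:1][C@H:6]1[N:9]=[N:2]2`

C7-N2 and N9-C6 are the two bonds to break, and here is the reaction that holds them: `CS[C@@H]1C[C@:7]2(C)[N:8]=[CH:1][C@H:6]1[N:9]=[N:2]2>>CS[C@@H]1C[C:7](C)=[N:8][CH:1]=[CH:6]1.[N:9]#[N:2]`. Which bonds are made? As drawn, no pair of atoms that stood apart in the reactant ends up joined, and every other change is one of bond order between atoms already linked.

So read the reactant with care: `CS[C@@H]1C[C@:7]2(C)[N:8]=[CH:1][C@H:6]1[N:9]=[N:2]2`. C7 and C6 are its two bridgeheads, and three bridges of two atoms each run between them. One bridge is N2 and N9, joined by a double bond. The second is N8 and C1, also joined by a double bond, with N8 on C7 and C1 on C6. The third is a methylene group on C7 and, on C6, a carbon that carries the methylthio group. C7 also bears a methyl group.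

What leaves? Cut C7-N2 and N9-C6, and the bridge of N2 and N9 comes away whole, as `[N:9]#[N:2]`. N2-N9 rises to a triple bond. And what happens at the two bridgeheads? Follow the valences. C7 has given up N2, and C7-N8 rises to a double bond. C6 has given up N9, and C6-C1 rises to a double bond. That leaves C1 with one bond too many, and C1-N8 drops to a single bond.

What remains is `CS[C@H]1[CH:6]=[CH:1][N:8]=[C:7](C)C1`, a six-membered ring. You can walk round it: C7, N8, C1, C6, the sulfur-bearing carbon, the methylene carbon, and back to C7. C6 and C7 are stereocentres in the reactant and carry no stereo mark in the product, whereas the sulfur-bearing carbon keeps its mark and its four neighbours. One molecule goes in and two come out. All six bond changes belong to one step, with one saddle point between the reactant and the products.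

How high is that saddle point?

Energies are electronic, at B3LYP-D3(BJ)/def2-SVP; the barrier is counted from the minimum at the reactant end of the path; each number in a solvent rests on single points at the gas-phase geometries and is set against the gas phase; 0.5 kcal/mol or less counts as about the same. For this step the calculation finds a barrier of 5.9 kcal/mol in the gas phase. The conductor-like model raises the barrier by 1.6 kcal/mol in acetonitrile and raises it by 0.9 kcal/mol in toluene. SMD raises the barrier by 2.0 kcal/mol in acetonitrile and raises it by 0.9 kcal/mol in toluene. For each solvent the two continuum models, the conductor-like one and SMD, give barriers within 0.5 kcal/mol of each other. The charges are IAO charges. The labelled atoms are, as drawn, the bridgehead carbons C6 and C7, the bridge atoms N2, N9, N8 and C1, and at them C7-N2 and N9-C6 break, C7-N8 and C6-C1 rise to double bonds, N2-N9 rises to a triple bond and C1-N8 drops to a single bond. At the transition state the labelled atoms bear about as much charge, signs aside, as at the reactant end of the path. In every 100 steps computed alike whose labelled atoms bear about as much charge, signs aside, at the transition state, acetonitrile in the conductor-like model lowers the barrier in 51, raises it in 16 and leaves it about the same in 33: this step belongs to the 16 with the higher barrier; in SMD acetonitrile raises this step's barrier.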